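Notes to self, groups first, in `C/[N+:8]([O-:3])=[CH:1]/c1cccc(Cl)c1.C[C:5]1=[CH:2]C1>>C[N:8]1[O:3][C@@:5]2(C)C[C@H:2]2[C@H:1]1c1cccc(Cl)c1`. On the left molecule, C1 carries a hydrogen and an aryl ring with chlorine in the meta position, and C1 is double-bonded to N8. N8 carries a methyl group and O3, with the formal plus on N8 and the formal minus on O3. On the right molecule, C5 carries a methyl group and C2 carries a hydrogen. These two carbons make up the double bond of a three-membered ring, and the third ring member is a methylene carbon.

The two new bonds are C1-C2 and O3-C5. C1-N8 drops to a single bond. C2-C5 drops to a single bond. The product holds a five-membered ring of N8, O3, C5, C2 and C1, and the three-membered ring is still there, sharing C2-C5 with it.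

As drawn, from left to right, this step is a 1,3-dipolar cycloaddition of a nitrone to an alkene. The group on the reacting carbon of the ring sits under the dipole's middle atom, and the ring that holds the reacting double bond points away from that atom.

At the saddle point the reacting atoms form a ring of five atoms. In the calculation, the saddle point and the minima on both sides were optimised at B3LYP-D3(BJ)/def2-SVP, and every other level here is a single point on those geometries. How high is the barrier at that level? How far does the number differ at the others, and what does each give for the reaction energy?

What follows is electronic energy at B3LYP-D3(BJ)/def2-SVP in the gas phase, with each barrier counted from the separated molecules, wherever nothing else is named. For this step the calculation finds a barrier that comes to 4.7 kcal/mol above the separated molecules, in electronic energy at B3LYP-D3(BJ)/def2-SVP in the gas phase. Next to that barrier comes a -49.2 kcal/mol reaction energy between the separate, relaxed molecules of the two sides, in electronic energy at B3LYP-D3(BJ)/def2-SVP in the gas phase.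

Now swap one basis set for another and keep the functional. On the same geometries that swap yields a barrier that comes to 4.8 kcal/mol above the separated molecules, in electronic energy at B3LYP-D3(BJ)/6-31G(d)//B3LYP-D3(BJ)/def2-SVP in the gas phase. Its companion number is a -50.2 kcal/mol reaction energy between the separate, relaxed molecules of the two sides, in electronic energy at B3LYP-D3(BJ)/6-31G(d)//B3LYP-D3(BJ)/def2-SVP in the gas phase. Going from B3LYP-D3(BJ)/def2-SVP to B3LYP-D3(BJ)/6-31G(d)//B3LYP-D3(BJ)/def2-SVP, in electronic energy in the gas phase, moves the barrier, counted from the separated molecules, by 0.1 kcal/mol: the two values count as about the same.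

Next, keep that basis set and change the functional. On those geometries this change yields a barrier that comes to 7.2 kcal/mol above the separated molecules, in electronic energy at M06-2X/6-31G(d)//B3LYP-D3(BJ)/def2-SVP in the gas phase. Its companion number is a -58.5 kcal/mol reaction energy between the separate, relaxed molecules of the two sides, in electronic energy at M06-2X/6-31G(d)//B3LYP-D3(BJ)/def2-SVP in the gas phase. Going from B3LYP-D3(BJ)/def2-SVP to M06-2X/6-31G(d)//B3LYP-D3(BJ)/def2-SVP, in electronic energy in the gas phase, raises the barrier, counted from the separated molecules, by 2.5 kcal/mol.

Last, a level with another functional and another basis set in one go. On the same geometries this swap yields a barrier that comes to 9.4 kcal/mol above the separated molecules, in electronic energy at ωB97M-V/def2-TZVP//B3LYP-D3(BJ)/def2-SVP in the gas phase. Its companion number is a -55.6 kcal/mol reaction energy between the separate, relaxed molecules of the two sides, in electronic energy at ωB97M-V/def2-TZVP//B3LYP-D3(BJ)/def2-SVP in the gas phase. Going from B3LYP-D3(BJ)/def2-SVP to ωB97M-V/def2-TZVP//B3LYP-D3(BJ)/def2-SVP, in electronic energy in the gas phase, raises the barrier, counted from the separated molecules, by 4.7 kcal/mol.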